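In `CO[C:9](=[O:4])[N-:8][N+:2]#[C:3]c1ccccn1>>CO[c:9]1[o:4][c:3](-c2ccccn2)[n:2][n:8]1`, the reactant side carries a pyridine ring on C3, bound through the ring carbon next to the pyridine nitrogen, and a methoxy group on C9. As drawn, from left to right, this step is a ring closure of an N-acyl nitrile imine to a 1,3,4-oxadiazole. The ring closes through the carbonyl oxygen of the alkoxycarbonyl group on nitrogen, not through that group's alkoxy oxygen. The reactant `CO[C:9](=[O:4])[N-:8][N+:2]#[C:3]c1ccccn1` is an open chain with zero net charge: N8 bears a formal negative charge, N2 bears a formal positive charge, and C3 is triply bonded to N2. The methoxycarbonyl group stands on N8, with C9 doubly bonded to O4. The product `CO[c:9]1[n:8][n:2][c:3](-c2ccccn2)[o:4]1` is also one molecule, with zero net charge and formal charges on none of its atoms. It holds a five-membered ring of one oxygen, two nitrogens and two carbons, and the pyridine ring and the methoxy group are the substituents on the two ring carbons. The new bond on the product side is C3-O4, which closes this ring between the carbon that bears the pyridine ring and the former carbonyl oxygen. As drawn, no bond is gone; the other changes are changes of bond order. With the ring written in alternating single and double bonds, C9-O4 drops to a single bond, N8-C9 rises to a double bond, and C3-N2 passes from a triple to a double bond. Throughout this class one molecule becomes another; geometries, harmonic frequencies and energies are all computed at B3LYP-D3(BJ)/def2-SVP in the gas phase; the two reaction energies told here are taken between the reactant and the product, each at its lowest located minimum, as the product side's energy less the reactant side's; free energies are for ideal gases at 298.15 K, each species at 1 atm. This step has an electronic reaction energy of -22.2 kcal/mol; in free energy it stands at -18.7 kcal/mol: a correction of +3.5 kcal/mol. Of this correction +0.7 kcal/mol is zero-point energy and thermal enthalpy and +2.8 kcal/mol the entropy term. Over all 14,077 computed steps in which one molecule becomes another, whatever their class, none larger than 26 non-hydrogen atoms, 0.0 kcal/mol is the median correction, and from -1.7 kcal/mol to +2.8 kcal/mol lie four in five; so a step of no known class is estimated by its electronic reaction energy unchanged, with 2.8 kcal/mol as the margin. In this class by itself 134 steps are counted: a median correction of +3.7 kcal/mol, with four in five from +3.3 kcal/mol to +4.4 kcal/mol; the step told here stands inside that range. To estimate the reaction energy in free energy of a further step of this class, add 3.7 kcal/mol to its electronic reaction energy and allow 0.7 kcal/mol, that range's farthest reach from its median; both margins are on the correction between the two kinds of energy, neither on the level's own error. Worked on this step, the rule by the count of molecules keeps -22.2 kcal/mol; computed: -18.7 kcal/mol; 3.5 kcal/mol apart, outside the count's margin of 2.8 kcal/mol. By the class's median, -22.2 kcal/mol plus 3.7 kcal/mol, the estimate for this step is -18.5 kcal/mol: a gap of 0.2 kcal/mol to the computed -18.7 kcal/mol, inside the class's margin of 0.7 kcal/mol; of the two the class's rule lands nearer. B3LYP-D3(BJ)/def2-SVP puts this step's electronic reaction energy too high: on the same geometries ωB97M-V/def2-TZVP gives -31.3 kcal/mol.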